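The bonds that have to be made and broken can be named from the labels in `C1C[N+:4]([O-:6])=[CH:3]C1.CN(C)C(=O)[C:5]#[N:1]>>CN(C)C(=O)[C:5]1=[N:1][C@@H:3]2CCC[N:4]2[O:6]1`. The step drawn here, read from left to right, is a 1,3-dipolar cycloaddition of a nitrone to a nitrile. The nitrone `[O-:6][N+:4]1=[CH:3]CCC1` is a ring of five atoms: N4, C3 and three methylene carbons. N4 carries a positive formal charge and is joined by a double bond to C3 and by a single bond to O6, which carries a negative formal charge. C3 bears one hydrogen and a ring methylene group, and no other substituent stands on it. The nitrile `CN(C)C(=O)[C:5]#[N:1]` is a neutral molecule: C5 is joined by a triple bond to N1 and by a single bond to the carbonyl carbon of a dimethylamide group. That amide group is the only substituent on the cyano group, and N1 bears nothing beyond its bond to C5. Two bonds form: C3-N1 joins the carbon end of the nitrone to the nitrogen end of the nitrile, and O6-C5 joins the oxygen of the nitrone to the carbon of the nitrile. In the same step C3-N4 drops to a single bond, and N1-C5 goes from a triple bond to a double bond. O6-N4 is drawn as a single bond on both sides of the arrow. The product `CN(C)C(=O)[C:5]1=[N:1][C@@H:3]2CCC[N:4]2[O:6]1` has no formal charges on N4 and O6. It holds a new ring of five atoms, C3, N1, C5, O6 and N4, fused to the old ring through C3-N4; C3 is now a drawn stereocentre bearing its hydrogen, and C5 keeps the dimethylamide group. Barriers from the separated molecules, in electronic energy, in the gas phase, on geometries optimised at B3LYP-D3(BJ)/def2-SVP. -6.1 kcal/mol: by so much this step's barrier moves from B3LYP/def2-SVP, 10.8 kcal/mol, to B3LYP-D3(BJ)/def2-SVP, 4.7 kcal/mol. Eight of ten of the 51 steps of its class computed alike show a move between -7.0 kcal/mol and -5.6 kcal/mol, with a median of -6.5 kcal/mol: this step lies inside that span. A next step of this class computed alike: its barrier at B3LYP/def2-SVP plus the class's median, give or take 0.9 kcal/mol, is what to expect at B3LYP-D3(BJ)/def2-SVP: it held in eight of ten or more of these steps. This step's own sum, 4.3 kcal/mol, misses its barrier at B3LYP-D3(BJ)/def2-SVP by 0.4 kcal/mol: within the allowance; with nothing added the two barriers lie 6.1 kcal/mol apart; this step is itself among the 51 steps counted.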